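`CCOc1cccc[n:8]1.C=C[CH2:2][Cl:5]`

Let us begin with what sits around the reacting atoms. The ring nitrogen N8 of the ethoxypyridine has the ring carbon bearing the ethoxy group right beside it. In the other partner, the methylene carbon C2 carries the chlorine Cl5 and has a vinyl group next door. On the board we have `CCOc1cccc[n:8]1.C=C[CH2:2][Cl:5]>>C=C[CH2:2][n+:8]1ccccc1OCC.[Cl-:5]`. Two neutral molecules stand on the left, and a pyridinium cation and a chloride anion stand on the right. N8-C2 forms and C2-Cl5 breaks. The step drawn here, read from left to right, is a Menshutkin-type alkylation of an azine at nitrogen by an alkyl halide.

What might the structures alone tell us about the climb? The forecaster reasoned that the vinyl group would make C2 an especially willing partner for attack from the back side. It reasoned as well that the ethoxy group beside N8 would make that nitrogen a weaker nucleophile than the nitrogen of plain pyridine. One would then expect a barrier a little above that of plain pyridine with an allyl halide. For the balance of the whole step, the forecaster thought that the polar medium would be essential because charge appears out of neutral molecules. The forecaster judged that the lost carbon-chlorine bond and the ethoxy group beside the allyl group in the cation would roughly cancel the new nitrogen-carbon bond and the solvation of the ions. It expected the balance to end slightly uphill.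

Before we write any energy on the board, we have to agree on what it means. Energies are given in electronic energy at ωB97M-V/def2-TZVP//B3LYP-D3(BJ)/ma-def2-SVP (with p functions on hydrogen) in a conductor-like polarizable continuum model of acetonitrile, unless something else is named, and a barrier is counted from the separated molecules; the geometries were optimised in that medium too. For the climb to the saddle point, the calculation gives us a barrier in electronic energy above the separated molecules at ωB97M-V/def2-TZVP//B3LYP-D3(BJ)/ma-def2-SVP (with p functions on hydrogen) in a conductor-like polarizable continuum model of acetonitrile that comes to 20.3 kcal/mol. The blind forecast of 23.0 kcal/mol for the barrier in electronic energy above the separated molecules at ωB97M-V/def2-TZVP//B3LYP-D3(BJ)/ma-def2-SVP (with p functions on hydrogen) in a conductor-like polarizable continuum model of acetonitrile lies 2.7 kcal/mol over the calculated value.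

The saddle point now stays put while we walk through the kinds of energy. Next on the board comes a barrier in electronic energy with zero-point energy above the separated molecules at ωB97M-V/def2-TZVP//B3LYP-D3(BJ)/ma-def2-SVP (with p functions on hydrogen) in a conductor-like polarizable continuum model of acetonitrile that comes to 20.7 kcal/mol. The enthalpy of activation is the heat content of the saddle point minus that of the separated molecules, which means the electronic energy with zero-point and thermal terms included. We write down a barrier in enthalpy above the separated molecules at ωB97M-V/def2-TZVP//B3LYP-D3(BJ)/ma-def2-SVP (with p functions on hydrogen) in a conductor-like polarizable continuum model of acetonitrile that comes to 21.0 kcal/mol. Free energy asks two further choices of us: the treatment of the low modes and the standard state. The harmonic treatment gives a barrier in free energy (harmonic, 1 atm) above the separated molecules at ωB97M-V/def2-TZVP//B3LYP-D3(BJ)/ma-def2-SVP (with p functions on hydrogen) in a conductor-like polarizable continuum model of acetonitrile that comes to 31.4 kcal/mol. The treatment after Grimme brings a barrier in free energy (low modes after Grimme, 1 atm) above the separated molecules at ωB97M-V/def2-TZVP//B3LYP-D3(BJ)/ma-def2-SVP (with p functions on hydrogen) in a conductor-like polarizable continuum model of acetonitrile that comes to 33.0 kcal/mol. Moving the standard state, with harmonic modes again, we reach a barrier in free energy (harmonic, 1 M) above the separated molecules at ωB97M-V/def2-TZVP//B3LYP-D3(BJ)/ma-def2-SVP (with p functions on hydrogen) in a conductor-like polarizable continuum model of acetonitrile that comes to 29.5 kcal/mol. The same standard state with the Grimme treatment leaves a barrier in free energy (low modes after Grimme, 1 M) above the separated molecules at ωB97M-V/def2-TZVP//B3LYP-D3(BJ)/ma-def2-SVP (with p functions on hydrogen) in a conductor-like polarizable continuum model of acetonitrile that comes to 31.1 kcal/mol.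

Now we hold the geometries still and swap the functional. On the geometries optimised at B3LYP-D3(BJ)/ma-def2-SVP (with p functions on hydrogen), the saddle point's and those of the minima on both sides, the barrier in electronic energy above the separated molecules in a conductor-like polarizable continuum model of acetonitrile comes to 11.1 kcal/mol at B3LYP-D3(BJ)/ma-def2-SVP (with p functions on hydrogen), 21.9 kcal/mol at M06-2X/def2-TZVP, 18.4 kcal/mol at PBE0-D3(BJ)/def2-TZVP and 20.3 kcal/mol at ωB97M-V/def2-TZVP.

The continuum itself comes last, and three media stand on the board. Going from the gas phase to a conductor-like polarizable continuum model of dichloromethane at B3LYP-D3(BJ)/ma-def2-SVP (with p functions on hydrogen), both on the geometries optimised in a conductor-like polarizable continuum model of acetonitrile, in electronic energy, lowers the barrier, counted from the separated molecules, by 9.1 kcal/mol. In the next column, going from the gas phase to a conductor-like polarizable continuum model of acetonitrile at B3LYP-D3(BJ)/ma-def2-SVP (with p functions on hydrogen), both on the geometries optimised in a conductor-like polarizable continuum model of acetonitrile, in electronic energy, lowers the barrier, counted from the separated molecules, by 10.3 kcal/mol. In the third, going from the gas phase to a conductor-like polarizable continuum model of water at B3LYP-D3(BJ)/ma-def2-SVP (with p functions on hydrogen), both on the geometries optimised in a conductor-like polarizable continuum model of acetonitrile, in electronic energy, lowers the barrier, counted from the separated molecules, by 10.5 kcal/mol.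

Where does the step lead? The path ends with a -12.8 kcal/mol reaction energy in electronic energy between the minima at the two ends of the path at ωB97M-V/def2-TZVP//B3LYP-D3(BJ)/ma-def2-SVP (with p functions on hydrogen) in a conductor-like polarizable continuum model of acetonitrile. The geometry's own level reports a -20.4 kcal/mol reaction energy in electronic energy between the minima at the two ends of the path at B3LYP-D3(BJ)/ma-def2-SVP (with p functions on hydrogen) in a conductor-like polarizable continuum model of acetonitrile. We also write down a -9.4 kcal/mol reaction energy in electronic energy between the separate, relaxed molecules of the two sides at ωB97M-V/def2-TZVP//B3LYP-D3(BJ)/ma-def2-SVP (with p functions on hydrogen) in a conductor-like polarizable continuum model of acetonitrile. The blind forecast of 2.0 kcal/mol for the reaction energy in electronic energy between the separate, relaxed molecules of the two sides at ωB97M-V/def2-TZVP//B3LYP-D3(BJ)/ma-def2-SVP (with p functions on hydrogen) in a conductor-like polarizable continuum model of acetonitrile lies 11.4 kcal/mol over the calculated value.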